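The forecaster's first thought went to the two reactants as drawn, `c1(O)nc(C)nc2ccc(CN(c3ccc(cc3)[N+]([O-])=O)C[C:5]#[CH:1])cc21.C1CC([N:9]=[N+:8]=[N-:2])CCC1>>c1cc(cc2c1nc(nc2O)C)CN(C[c:5]1[n:9](C2CCCCC2)[n:8][n:2][cH:1]1)c1ccc([N+](=O)[O-])cc1`. It thought that both new bonds would form in a single concerted step. The reaction is a cycloaddition of an azide to a terminal alkyne that gives the 1,5-triazole. The forecaster was shown the structures, the bonds that change, the method and what was asked, but no number.

The drawing is easy to read. In the alkyne, C1 is the terminal carbon and C5 is the internal one, joined through a methylene group to the amine nitrogen. That nitrogen also carries a nitrophenyl group and a second methylene group, which links it to a fused two-ring system. In the azide, N9 bears the cyclohexyl ring, N8 is the central nitrogen and N2 is the terminal one. C1-N2 forms, C5-N9 forms, and the product has a new five-membered triazole ring.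

The forecaster judged that the alkyne was not strongly activated. It argued that the amine nitrogen would act only as a mild inductive acceptor. It judged that the nitrophenyl group and the fused rings were spectators. The forecaster assumed that the main cost would come from bending and distorting the azide and the alkyne. It expected a small extra penalty from placing the cyclohexyl group beside the substituted alkyne carbon. The forecaster concluded that these costs would fix its figure for the barrier.

The forecaster pictured the two forming bonds as unequal at the transition state. It reasoned that the bond at N9 should be further along than the bond at N2 because N9 would carry the larger orbital coefficient. It expected the cyclohexyl group to stretch C5-N9 a little, but not enough to reverse that ranking. The forecaster concluded that C5-N9 would be the shorter bond and C1-N2 the longer one.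

Now the calculation. Energies and geometries were computed with OrbMol v2, which is a neural network potential. The potential stands in for ωB97M-V with def2-TZVPD. A small network trained on similar steps at the potential's target DFT level corrected geometries and energies alike. Barriers are counted from the partners' complex, in gas-phase electronic energy. How high is the climb? The calculation arrives at a barrier of 23.2 kcal/mol. The blind guess of 22.0 kcal/mol for the barrier was 1.2 kcal/mol too low. For the step as a whole, the two sides differ by a -68.8 kcal/mol reaction energy, between the minima at either end. The barrier is counted from one arrangement and conformer of the partners, and a lower one may exist.

Next comes the structure at the saddle point. Bond orders (Wiberg) and charges stem from GFN2-xTB. What remains of the reactant bonding there? The alkyne shows a C1-C5 bond order of 2.57 at the transition state. The azide shows an N9-N8 bond order of 1.49 and an N8-N2 bond order of 2.04. The two new contacts show a C1-N2 bond order of 0.30 and a C5-N9 bond order of 0.25.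

In the product the two new ring bonds stand at C1-N2 at 1.35 Å at the path's end and C5-N9 at 1.36 Å at the product end. Back at the transition state, the terminal carbon and the terminal nitrogen are set apart, with C1-N2 measuring 2.10 Å in the transition structure. The forecast of 2.20 Å for C1-N2 lay 0.10 Å too long. The internal carbon and the cyclohexyl-bearing nitrogen have C5-N9 of length 2.13 Å at the saddle point. The guess of 2.06 Å for C5-N9 turned out 0.07 Å too short.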